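Glycolaldehyde `O=CCO` and acetic acid `CC(=O)O` combine in one step to the single product `CC(O)(CO)OC=O`, written with labels as `O=[CH:5][CH2:6]O.C[C:4](O)=[O:2]>>C[C:4](O)([O:2][CH:5]=O)[CH2:6]O`. How high is the barrier of this step, and what are the lengths of C6-C4, C5-O2 and C6-C5 at the transition state? The convention for the answer: barriers are counted from the separate reactants, each as the data set optimised it on its own; unless something else is named they are given in electronic energy, in the gas phase, at B3LYP-D3/TZVP. The energies are the RGD1 data set's own, at B3LYP-D3/TZVP; the set assigned the saddle point to this reaction with a trained classifier and reports no path followed from it at a DFT level; bond orders and charges are ours, at B3LYP-D3(BJ)/def2-SVP on the data set's geometries.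

The solution begins with the drawn structures. In the aldehyde, C5 is the formyl carbon and C6 is the neighbouring methylene carbon, which bears a hydroxyl group. In the acid, C4 is the carboxyl carbon and O2 is its doubly bonded oxygen. In the product, C4 carries four single bonds: to the methyl group, to the hydroxyl group, to O2 and to C6. C5 keeps its own doubly bonded oxygen and its hydrogen and is now attached to O2, so it has become the carbon of a formate ester. Setting the two sides next to each other gives the bookkeeping. C6-C4 forms. C5-O2 forms. C6-C5 breaks. C4-O2 drops to a single bond. The four atoms C4, O2, C5 and C6 are joined in a closed loop by these four bonds, so the transition state holds a ring of four atoms.

The next question is what such a ring costs. The forecaster reasoned that a four-centre step which cleaves a carbon-carbon single bond and uses up a carbonyl double bond should be very costly. It reasoned that the hydroxymethyl group would have to shift as a carbanion-like or radical-like fragment, and that its hydroxyl group should give the shifting carbon poor support. The forecaster judged that the carboxyl carbon would be a reluctant target for attack, and that the formyl carbon would be only a weak electrophile toward a neutral carbonyl oxygen. The barrier was therefore expected to be of the size of a simple carbon-carbon homolysis and not of a polar addition.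

For this case the calculation gives a barrier of 60.0 kcal/mol in electronic energy at B3LYP-D3/TZVP in the gas phase (above the separate reactants, each as the data set optimised it on its own). On the height: the blind forecast of 62.0 kcal/mol for the barrier in electronic energy at B3LYP-D3/TZVP in the gas phase (above the separate reactants, each as the data set optimised it on its own) came out 2.0 kcal/mol too high, which counts as a hit. For the balance of the two sides the calculation gives a reaction energy of -9.9 kcal/mol in electronic energy at B3LYP-D3/TZVP in the gas phase (between the molecules of the two sides, each as the data set optimised it on its own). The way back from the product has a reverse barrier of 69.9 kcal/mol in electronic energy at B3LYP-D3/TZVP in the gas phase (above the product as the data set optimised it on its own).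

The remaining question is where the shifting carbon C6 stands at the saddle point. The forecaster pictured C6 roughly between its old partner and its new one. The breaking bond was expected to be stretched beyond a normal single bond, while the forming carbon-carbon bond was expected to be still long.

The calculated saddle point shows lengths of 2.28 Å for C6-C4 and 1.57 Å for C5-O2 and 2.06 Å for C6-C5 at the transition state. On the new carbon-carbon contact: the forecast of 2.20 Å for C6-C4 came out 0.08 Å too short, which counts as a hit. On the old one: the forecast of 2.10 Å for C6-C5 came out 0.04 Å too long, which counts as a hit.

Lengths of different kinds of bond are awkward to set against one another, and bond orders help here; by bond order is meant the Wiberg bond order in the IAO basis, by charge the IAO charge, at B3LYP-D3(BJ)/def2-SVP on the data set's geometries. On how far each bond has come: C6-C4 has made 29% of its change in bond order at the transition state, C5-O2 has made 54% of its change in bond order, and C6-C5 has made 57% of its change in bond order. For the two bonds at C5 the calculation finds that at the transition state, C6-C5 and C5-O2 are about equally far along. The carbonyl bond of the acid keeps a bond order of 1.15 for C4-O2 at the transition state. Over the whole ring, on average the three forming and breaking bonds stand at 47% of their change in bond order, and the transition state is central.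

The answer: a barrier of 60.0 kcal/mol in electronic energy at B3LYP-D3/TZVP in the gas phase (above the separate reactants, each as the data set optimised it on its own); C6-C4 at 2.28 Å and C5-O2 at 1.57 Å and C6-C5 at 2.06 Å at the transition state. A second calculation, at the more reliable ωB97M-V/def2-TZVP//B3LYP-D3(BJ)/def2-SVP and with each molecule at its lowest located minimum, gives this step a forward barrier of 67.5 kcal/mol.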